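`O=[C:4]=[CH:9]Br.N#Cc1cccc([CH:1]=[O:3])c1`

The C9-C1 bond and the C4-O3 bond form, while C9-C4 drops to a single bond and C1-O3 drops to a single bond. The four atoms concerned come two from each molecule: C4 and C9 from one, C1 and O3 from the other. The first molecule is bromoketene, `O=[C:4]=[CH:9]Br`. Its central atom C4 carries an oxygen through a double bond and is doubly bonded to C9 on the other side, with no further substituent. C9 bears one hydrogen and one bromine atom. The second molecule is a substituted benzaldehyde, `N#Cc1cccc([CH:1]=[O:3])c1`. Its aldehyde carbon C1 bears one hydrogen, is doubly bonded to O3 and is attached to a benzene ring. A cyano group stands on that ring in the meta position, with one ring carbon between the carbon that carries the cyano group and the carbon that carries C1. The product is `N#Cc1cccc([C@@H:1]2[C@@H:9](Br)[C:4](=O)[O:3]2)c1`, a lactone with a four-membered ring. Going round the ring, the atoms are C1, C9, C4 and O3, and O3 is joined back to C1. C4 keeps its oxygen outside the ring as a carbonyl group and now stands between C9 and the ring oxygen O3. The bromine atom and the hydrogen stay on C9, which lies between C1 and C4. The hydrogen and the aryl ring stay on C1, which lies between C9 and O3. The cyano group remains in its meta position on the aryl ring. As drawn, C1 and C9 are both stereocentres in the product.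

40 reactions that we have computed ourselves make up a card of this reaction's class: each, as drawn, a [2+2] cycloaddition of a ketene with a carbonyl compound to a beta-lactone, each with a path that joins its two ends; all of them pair a monosubstituted ketene with an aromatic aldehyde. Energies are electronic energies at ωB97M-V/def2-TZVP//B3LYP-D3(BJ)/def2-SVP in the gas phase; a barrier counts from the separated molecules. From 12.4 kcal/mol to 24.0 kcal/mol run the middle eight tenths of the card's barriers; the median of all is 19.0 kcal/mol. How far such an estimate carries, the members show: left out in turn and given the median of the others, they are missed by 3.7 kcal/mol on the mean; for 30% of them the estimate lies within two kcal/mol. The card's estimate for this reaction, made without it, comes to 19.1 kcal/mol. Calculated, the barrier is 18.6 kcal/mol. Among the card's barriers this one lies inside the span that holds eight of ten. The estimate missed by 0.5 kcal/mol, too high; that is smaller than the card's mean error of 3.7 kcal/mol. At the saddle point, for C9-C1 eight of ten of the card's reactions have 2.45 Å to 2.60 Å, the card estimates 2.55 Å, and the calculation gives 2.54 Å; for C4-O3 eight of ten of the card's reactions have 1.62 Å to 1.78 Å, the card estimates 1.70 Å, and the calculation gives 1.63 Å. As judged by how far its bonds have changed, the saddle point is early.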